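`CO[C:1]1=[CH:3][C@@H:8]2[CH:4]=[CH:9][C@@:7]1(C)[O:11][C:5]2=O>>CO[c:1]1[c:7](C)[cH:9][cH:4][cH:8][cH:3]1.O=[C:5]=[O:11]`

`C[C@@:7]12[CH:9]=[CH:4][C@@H:8]([C:5](=O)[O:11]1)[CH:3]=[C:1]2C(F)(F)F>>C[c:7]1[cH:9][cH:4][cH:8][cH:3][c:1]1C(F)(F)F.O=[C:5]=[O:11]`

Taken from left to right as drawn, the one reaction is a retro-Diels-Alder loss of carbon dioxide from the bicyclic adduct of a 2-pyrone and an alkyne and so is the other.

Both reactions start from one bicyclic molecule and end in two molecules. On the left-hand side, C1, C3, C8, C4, C9 and C7 form a six-membered carbon ring with drawn double bonds C3-C1 and C4-C9; a bridge of O11 and C5 spans C7 and C8, C5 bears a carbonyl oxygen, and C7 bears a methyl group. On the right-hand side stand carbon dioxide, built from C5, O11 and that carbonyl oxygen, and a benzene ring made of the six ring carbons. Two bonds are gone: C8-C5 and C7-O11. No bond joins atoms that were unbonded on the left-hand side. O11-C5 rises to a double bond, C8-C4, C8-C3, C9-C7 and C7-C1 gain double-bond character, and C3-C1 and C4-C9 become bonds of the benzene ring. The methoxy member has a methoxy group where the trifluoromethyl member has a trifluoromethyl group. In each member the group stands on C1 on both sides. C1 is next to C7, an atom whose bond breaks, and two bonds from C8. On the right-hand side the group stands next to the methyl-bearing C7, and carbon dioxide holds none of it.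

The level B3LYP-D3(BJ)/def2-SVP and the gas phase are common to the four reaction energies; lower means further towards the negative; at 1.0 kcal/mol or less apart, two reaction energies are too close to call; one definition serves both members: right-hand side less left-hand side, taken between the separate, relaxed molecules of the two sides; the structures of reactants and products were optimised once, at B3LYP-D3(BJ)/def2-SVP, and their harmonic frequencies come from that level too; a molecule's zero-point-corrected energy takes in, beside the electronic energy, the energy that its harmonic vibrations keep at absolute zero.

Taken in electronic energy, the reaction energy is -45.3 kcal/mol in the methoxy member's case and -46.7 kcal/mol in the trifluoromethyl member's; the trifluoromethyl member's reaction energy is the lower of the two, by 1.4 kcal/mol.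

The reaction energies in the zero-point-corrected energy are -47.3 kcal/mol (the methoxy member) and -48.6 kcal/mol (the trifluoromethyl member); the two differ by 1.3 kcal/mol, with the trifluoromethyl member the lower.

Run the trifluoromethyl member's reaction forwards and the methoxy member's backwards, on paper: the energy of that exchange is the trifluoromethyl member's reaction energy less the methoxy member's.

From electronic energy to the zero-point-corrected energy, -2.0 kcal/mol is the shift of the methoxy member's reaction energy and -1.9 kcal/mol that of the trifluoromethyl member's: the difference goes from -1.4 kcal/mol to -1.3 kcal/mol, a change of 0.1 kcal/mol.

From 245 reactions of this class 326 pairs were formed and counted: signs aside, the median is 1.8 kcal/mol for a reaction energy's shift and 0.1 kcal/mol for a difference's change, and 0.2 kcal/mol bounds the change in eight pairs out of ten; a lower member is named in electronic energy in 247 pairs; in the zero-point-corrected energy that member stays lower in 240, gives way in none, and the call is too close in 7; that count includes this pair.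

Given a further pair from this class, carry the difference in electronic energy over unchanged; eight times out of ten the difference in the zero-point-corrected energy lies within 0.2 kcal/mol of that; in 240 of the 247 ranked pairs the lower member stays the same; for a single reaction energy the median shift is 1.8 kcal/mol, two times the difference's 0.1 kcal/mol or more; the 0.2 kcal/mol reflects how the differences scatter, not how accurate the harmonic treatment is.

This pair: a change of 0.1 kcal/mol in the difference, within the 0.2 kcal/mol that covers eight pairs in ten; in electronic energy as in the zero-point-corrected energy, the lower reaction energy belongs to the trifluoromethyl member.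

How often such an estimate holds was counted on some computed cases of the class; for further cases it may hold less often.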